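`CS[C:3](=[S:9])[O:8][c:7]1cccc(-c2c(F)c(F)c(F)c(F)c2F)c1`

Step notes, drawing first. C3 carries a methylsulfanyl group, a double bond to S9 and a single bond to O8, and O8 links on to C7, a ring carbon of the aryl group: `CS[C:3](=[S:9])[O:8][c:7]1cccc(-c2c(F)c(F)c(F)c(F)c2F)c1>>CS[C:3]([S:9][c:7]1cccc(-c2c(F)c(F)c(F)c(F)c2F)c1)=[O:8]`. As drawn, from left to right, this step is a 1,3 shift of an aryl group from oxygen to sulfur in O-aryl thiono compounds.

The molecule on the left is a dithiocarbonate with the aryl group on oxygen and the methyl group on sulfur. The molecule on the right is also a dithiocarbonate, now with a carbonyl at C3 and sulfur on both of its other sides: one sulfur bears the methyl group and S9 bears the aryl group. The two sides are isomers, and the drawing shows no formal charge on either.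

At the ring carbon, C7-S9 forms as a new bond. C7-O8 breaks. Around C3, O8-C3 rises to a double bond and C3-S9 drops to a single bond. O8 starts as a bridge between C3 and C7 and ends as a terminal atom on C3. S9 starts as a terminal atom on C3 and ends as the bridge between C3 and C7.

Now the aryl group itself. It is a phenyl ring bearing a pentafluorophenyl substituent, and that substituent stands meta to C7. Both ring carbons next to C7 bear hydrogen. Fluorine occupies all five open positions of the outer ring.

The comparison is of electronic energies in the gas phase; the geometries come from B3LYP-D3(BJ)/def2-SVP and stay the same at both levels; by reaction energy is meant the difference between the reactant and the product, each at its lowest located minimum. This step's reaction energy reads -13.3 kcal/mol at B3LYP-D3(BJ)/def2-SVP and -14.7 kcal/mol at ωB97M-V/def2-TZVP; the shift is -1.4 kcal/mol. For this class (253 counted steps), the median shift is -1.4 kcal/mol and eight of ten fall between -1.9 kcal/mol and -1.0 kcal/mol; among those counted, this step lies inside that span. For a further step in this class, take 1.4 kcal/mol off its reaction energy at B3LYP-D3(BJ)/def2-SVP to estimate the one at ωB97M-V/def2-TZVP, allowing 0.5 kcal/mol (how far that span reaches from its median); that margin is on the change of level alone. On this step -13.3 kcal/mol less 1.4 kcal/mol gives -14.7 kcal/mol, which is the value computed at ωB97M-V/def2-TZVP to the tenth; if the 1.4 kcal/mol is left out, the gap comes to 1.4 kcal/mol.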